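`[CH:6]#[N+:2][NH-:3].CC(C)C[C:8]1=[CH:9]CCC1`

Exam question: what does replacing the isobutyl group on C8 by an acetoxymethyl group do to the barrier and to the transition state of this ring closure?

Answer: begin with the isobutyl member, `[CH:6]#[N+:2][NH-:3].CC(C)C[C:8]1=[CH:9]CCC1>>CC(C)C[C@:8]12CCC[C@H:9]1[CH:6]=[N:2][NH:3]2`. The small partner `[CH:6]#[N+:2][NH-:3]` adds across the ring double bond of `CC(C)C[C:8]1=[CH:9]CCC1`. Two bonds form, C6-C9 and N3-C8, while C9-C8 drops to a single bond and C6-N2 drops from a triple to a double bond. C6, N2, N3, C8 and C9 then make up a new ring of five atoms, fused to the carbon ring that was already there.

The acetoxymethyl member is `[CH:6]#[N+:2][NH-:3].CC(=O)OC[C:8]1=[CH:9]CCC1>>CC(=O)OC[C@@:8]12CCC[C@@H:9]1[CH:6]=[N:2][NH:3]2`. Its small partner is the same, and the ring alkene is the same apart from one group. That group stands on C8, directly on an atom that takes on a new bond. C9, the other alkene carbon, carries a hydrogen in both members.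

Two things are open. Does the barrier move when the group on C8 is exchanged? Do the two transition states differ in how far the new bonds have come, and in how evenly they form?

Unless the sentence names something else, read every energy as electronic energy at ωB97M-V/def2-TZVP on geometries from B3LYP-D3(BJ)/def2-SVP in the gas phase and every barrier as measured from the separated molecules. In the calculation, from the acetoxymethyl member to the isobutyl member the barrier in electronic energy above the separated molecules at ωB97M-V/def2-TZVP//B3LYP-D3(BJ)/def2-SVP in the gas phase goes up by 2.8 kcal/mol, from 5.7 kcal/mol to 8.5 kcal/mol.

Now the transition states. The group sits on C8, and the bond to examine next is N3-C8. How far has it come in each member, and how far has C6-C9, at the other end of the alkene? Bond orders are Wiberg bond orders in the IAO basis, at B3LYP-D3(BJ)/def2-SVP. Computed for both saddle points, the two members are about the same in the mean share of their change in bond order that the two forming bonds have made, the share of its change in bond order that C6-C9 has made and the share of its change in bond order that N3-C8 has made, all at the transition state. The optimised structures also allow a look inside one member: at the transition state of the acetoxymethyl member, C6-C9 and N3-C8 are about equally far along.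

How evenly do the two bonds change across the pair? The calculation finds that the synchronicity at the transition state of the isobutyl member, 0.84, is smaller than that at the transition state of the acetoxymethyl member, 0.91. Where do these saddle points lie on the path? The transition state is early in both members.

And where does the step end, once the new ring is closed? Here the reaction energy in electronic energy between the separate, relaxed molecules of the two sides at ωB97M-V/def2-TZVP//B3LYP-D3(BJ)/def2-SVP in the gas phase for the acetoxymethyl member, -72.2 kcal/mol, is lower than that for the isobutyl member, -67.9 kcal/mol.

The method behind the geometries has its own pair of barriers, for the reader to set beside the first pair: the barrier in electronic energy above the separated molecules at B3LYP-D3(BJ)/def2-SVP in the gas phase for the isobutyl member, 4.8 kcal/mol, is higher than that for the acetoxymethyl member, 0.5 kcal/mol.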